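`CO[c:5]1[cH:8][cH:4]c(=O)o[cH:1]1.c1csc([C:2]#[CH:3])c1>>CO[C:5]1=[CH:8][C@H:4]2C(=O)O[C@@H:1]1[C:2](c1cccs1)=[CH:3]2`

`CO[c:5]1[cH:8][cH:4]c(=O)o[cH:1]1.C[C:2]#[CH:3]>>CO[C:5]1=[CH:8][C@@H:4]2C(=O)O[C@H:1]1[C:2](C)=[CH:3]2`

Taken from left to right as drawn, each of the two reactions is a Diels-Alder reaction of a 2-pyrone with an alkyne.

The same pyrone stands on the left-hand side of both reactions: a six-membered ring of five carbons and one oxygen, with a carbonyl group on the carbon between the ring oxygen and C4, and a methoxy group on C5. Beside it stands a terminal alkyne, in which C3 carries hydrogen and C2 carries the group that differs between the members. The right-hand side of each reaction is a single molecule, a bridged bicyclic lactone. Two bonds form, the same ones in the 2-thienyl member and the methyl member: C4-C3 and C1-C2. No bond breaks. Between atoms already joined, C4-C8 and C5-C1 drop to single bonds, C8-C5 rises to a double bond, and C3-C2, triple on the left-hand side, is double on the right-hand side. C4 and C1 are the bridgehead atoms of the product, linked by three bridges: the lactone unit, the pair C8 and C5, and the pair C3 and C2. The one group changed stands on C2: a 2-thienyl group in the 2-thienyl member, a methyl group in the methyl member. On each side of each reaction it sits directly on an atom whose bonds change: on the left-hand side on the alkyne carbon C2, on the right-hand side on that same carbon, bonded to C1 and doubly bonded to C3.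

Reactants and products keep the structures optimised at B3LYP-D3(BJ)/def2-SVP, at whichever level their energy is computed; lower means further towards the negative; at 1.0 kcal/mol or less apart, two reaction energies are too close to call; either member's reaction energy is a difference between the separate, relaxed molecules of the two sides: right-hand side less left-hand side; the four reaction energies are electronic energies, computed for the gas phase.

The reaction energies at B3LYP-D3(BJ)/def2-SVP are -43.4 kcal/mol (the 2-thienyl member) and -41.5 kcal/mol (the methyl member): the 2-thienyl member is lower in reaction energy by 1.9 kcal/mol.

Taken at ωB97M-V/def2-TZVP, the reaction energy is -45.7 kcal/mol in the 2-thienyl member's case and -44.0 kcal/mol in the methyl member's: the 2-thienyl member is lower in reaction energy by 1.7 kcal/mol.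

The difference, the methyl member's reaction energy less the 2-thienyl member's, is itself a reaction energy: that of a formal exchange, the methyl member's reaction run forwards and the 2-thienyl member's run backwards.

The shifts from B3LYP-D3(BJ)/def2-SVP to ωB97M-V/def2-TZVP are -2.3 kcal/mol (the 2-thienyl member) and -2.5 kcal/mol (the methyl member); the difference between the two changes by 0.2 kcal/mol, from +1.9 kcal/mol to +1.7 kcal/mol.

For this class the count runs over 550 pairs, which draw on 320 reactions: the median shift of a reaction energy is 2.0 kcal/mol in size, the median change of a difference 0.4 kcal/mol; eight in ten differences change by 0.9 kcal/mol or less; a lower member is named at B3LYP-D3(BJ)/def2-SVP in 430 pairs; at ωB97M-V/def2-TZVP that member stays lower in 405, gives way in none, and the call is too close in 25; this pair is one of the pairs counted for the class.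

Looking ahead to the next pair of this class, estimate the difference at ωB97M-V/def2-TZVP by the one at B3LYP-D3(BJ)/def2-SVP; eight times out of ten the two lie within 0.9 kcal/mol; the lower member stays the lower in 405 of 430 pairs that can be ranked; a difference changes by 0.4 kcal/mol in the median, a reaction energy on its own shifts by 2.0 kcal/mol: at least twice as much; what is measured is the change of level, not the error of either level.

This pair: a change of 0.2 kcal/mol in the difference, within the 0.9 kcal/mol that covers eight pairs in ten; the ranking is the same both times: the 2-thienyl member lies lower at B3LYP-D3(BJ)/def2-SVP and at ωB97M-V/def2-TZVP.

How often such an estimate holds was counted on some computed cases of the class; for further cases it may hold less often.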